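`C/[N+:1]([O-:9])=[CH:3]/c1ccc(F)cc1.FC(F)(F)[C:4]#[CH:6]`

Student: My notes show several different barriers for this one cycloaddition; which of them is the barrier?

Tutor: Begin with the bonds. C3-C6 forms and O9-C4 forms, and these two new bonds join `C/[N+:1]([O-:9])=[CH:3]/c1ccc(F)cc1` to `FC(F)(F)[C:4]#[CH:6]`. C3-N1 drops to a single bond, and C6-C4, drawn triple in the alkyne, is drawn double in `C[N:1]1[O:9][C:4](C(F)(F)F)=[CH:6][C@H:3]1c1ccc(F)cc1`. The reacting atoms N1, C3, C6, C4 and O9 form a ring of five atoms at the transition state. There is one saddle point. The open questions are about bookkeeping. In which kind of energy is its height quoted? From which starting point is it counted?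

A convention comes before any number: the level is ωB97M-V/def2-TZVP//B3LYP-D3(BJ)/def2-SVP in the gas phase and the energies are given in electronic energy, unless something else is named; a barrier is counted from the separated molecules. In that convention the calculation gives a 10.8 kcal/mol barrier in electronic energy above the separated molecules at ωB97M-V/def2-TZVP//B3LYP-D3(BJ)/def2-SVP in the gas phase.

Now walk through the kinds of energy, keeping the same starting point. With the vibrational ground level included we have an 11.6 kcal/mol barrier in electronic energy with zero-point energy above the separated molecules at ωB97M-V/def2-TZVP//B3LYP-D3(BJ)/def2-SVP in the gas phase. The thermal step leads to an 11.3 kcal/mol barrier in enthalpy above the separated molecules at ωB97M-V/def2-TZVP//B3LYP-D3(BJ)/def2-SVP in the gas phase. What does the free energy make of it? The computed answer is a 23.7 kcal/mol barrier in free energy (harmonic, 1 atm) above the separated molecules at ωB97M-V/def2-TZVP//B3LYP-D3(BJ)/def2-SVP in the gas phase. As for the size of that move at the level of the geometry, going from electronic energy to free energy (harmonic, 1 atm) at B3LYP-D3(BJ)/def2-SVP in the gas phase raises the barrier, counted from the separated molecules, by 12.9 kcal/mol.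

Two refinements remain. In the treatment of low modes after Grimme, the entropy of each vibration is placed between that of a harmonic oscillator and that of a free rotor, the softer vibrations lying closer to the rotor, while zero-point energy and enthalpy stay harmonic. With it the same saddle point stands as a 24.9 kcal/mol barrier in free energy (low modes after Grimme, 1 atm) above the separated molecules at ωB97M-V/def2-TZVP//B3LYP-D3(BJ)/def2-SVP in the gas phase. Changing the standard state as well, one finds a 23.0 kcal/mol barrier in free energy (low modes after Grimme, 1 M) above the separated molecules at ωB97M-V/def2-TZVP//B3LYP-D3(BJ)/def2-SVP in the gas phase.

Then the second question. From where else can the count begin? The other starting point yields a 15.7 kcal/mol barrier in electronic energy above the complex of the two partners at ωB97M-V/def2-TZVP//B3LYP-D3(BJ)/def2-SVP in the gas phase. The free-energy counterpart is an 18.0 kcal/mol barrier in free energy (harmonic, 1 atm) above the complex of the two partners at ωB97M-V/def2-TZVP//B3LYP-D3(BJ)/def2-SVP in the gas phase. How far apart do the two zeros lie at the level of the geometry? There, counted from the complex of the two partners the barrier in electronic energy at B3LYP-D3(BJ)/def2-SVP in the gas phase is 7.2 kcal/mol higher than counted from the separated molecules. Keep basis-set superposition in mind: with a double-zeta basis, partners that sit close use each other's basis functions, so the complex and the saddle point both come out a few kcal/mol too low relative to the separated molecules.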